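What could the forecaster see? Two drawn molecules, the list of bonds that change, the level and the medium. What could it not see? Any number of the calculation. I start from the same place.

Partner A is `C[CH:6]1[CH2:5]N1`, which bears C5 and C6, and partner B is `C[C:1]1=[C:8]=[CH:2]1`, which bears C1, C2 and C8. Partner A is a three-membered ring with one nitrogen, and C6 bears a methyl group while C5 is a methylene end. Partner B is a three-membered carbon ring, and C8 is drawn with a double bond to each of its ring neighbours. The product is `C[C:1]1=[CH:2][C:8]12[CH2:5]N[CH:6]2C`. I read the changes off the drawings. C6-C8 forms. C5-C8 forms. C6-C5 breaks. So C8 ends up between the two carbons of partner A, the nitrogen ring has four members in the product, and C8 is the atom that both rings share.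

Now the forecaster's line of thought, kept short. The forecaster pictured C8 as a carbene-like carbon, with an empty orbital that could attack a sigma bond from the side. It reasoned that the ring bond between the two carbons of partner A was weak and exposed, so that it should be the natural target. The forecaster expected C8 to bind to the methylene end preferentially. It reasoned that this end was easier to reach, and that the positive charge building at the other end would be better carried by the carbon with the methyl group. The nitrogen lone pair was thought to help with that charge. The contact to the methylene carbon should then be the closer of the two at the transition state, and the contact to the methyl-bearing carbon should still be the wider one. On the barrier, the forecaster thought that a very reactive carbon and a weak bond would keep the cost down, though it expected some cost to remain for opening a sigma bond between two carbons. On the position, the forecaster reasoned that a large release of energy would pull the saddle point toward the reactants, while the uneven bond making would hold it back. It guessed a central transition state.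

I turn to the geometry and take the methyl-bearing end. The optimised saddle point has C6-C8 measuring 1.75 Å at the transition state. Against that distance, the forecast of 2.45 Å for C6-C8 is 0.70 Å longer than the calculated value. Next I go to the methylene end, where the same structure shows C5-C8 measuring 2.16 Å. The forecast of 2.05 Å for C5-C8 is 0.11 Å shorter than the calculated value and counts as a hit. But the guess that the contact to the methylene carbon would be the closer one does not hold: C6-C8 is shorter than C5-C8. The ring bond of partner A is the one I still need. It starts with C6-C5 measuring 1.49 Å at the reactant end of the path, and the saddle point has C6-C5 measuring 1.76 Å at the transition state.

How far has each bond come? I need a convention before I go on: the charges are IAO charges and the bond orders are of Wiberg's kind, in the IAO basis, at B3LYP-D3(BJ)/def2-SVP. With that fixed, C6-C8 stands at 68% of its change in bond order at the transition state, and C5-C8 stands at 51% of its change in bond order. For the bond that opens, C6-C5 stands at 55% of its change in bond order. I commit to one figure for the three: the three forming and breaking bonds have made 58% of their change in bond order on average. That brings me to where the saddle point lies on the path. The blind forecast that the transition state would be central holds: the saddle point is central.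

The energy is what I have left. I fix the terms: barriers are counted from the complex of the two partners; unless something else is named they are given in electronic energy, in the gas phase, at M06-2X/def2-TZVP//B3LYP-D3(BJ)/def2-SVP. What lies at the far end of the path? The computed profile ends with a reaction energy of -41.9 kcal/mol in electronic energy between the minima at the two ends of the path at M06-2X/def2-TZVP//B3LYP-D3(BJ)/def2-SVP in the gas phase. Then the climb itself. From the calculation comes a barrier of 60.7 kcal/mol in electronic energy above the complex of the two partners at M06-2X/def2-TZVP//B3LYP-D3(BJ)/def2-SVP in the gas phase. On this height, the blind forecast of 14.0 kcal/mol for the barrier in electronic energy above the complex of the two partners at M06-2X/def2-TZVP//B3LYP-D3(BJ)/def2-SVP in the gas phase lies 46.7 kcal/mol under the calculated value.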